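What has to happen to the bonds when these two molecules react: `c1ccc(-[c:9]2[n:7][n:2][cH:10][n:4][n:1]2)nc1.C[C:5]#[CH:11]>>C[C:5]1=[CH:11][C@@:9]2(c3ccccn3)[N:7]=[N:2][C@@H:10]1[N:4]=[N:1]2`?

As drawn, from left to right, this step is a Diels-Alder reaction of an azine with an alkyne.

Two bonds have to be made, C9-C11 and C10-C5, and no bond breaks outright. The azine, `c1ccc(-[c:9]2[n:7][n:2][cH:10][n:4][n:1]2)nc1`, is a six-membered ring of four nitrogens and two carbons, drawn with ring bonds between single and double. Its two carbons, C9 and C10, stand opposite each other in the ring, with the pair N7 and N2 on one side and the pair N1 and N4 on the other. C9 carries a pyridyl group, joined through the pyridine carbon next to the pyridine nitrogen, and C10 carries a hydrogen. The alkyne, `[CH:11]#[C:5]C`, is propyne, with the triple bond C11-C5: C5 carries a methyl group and C11 a hydrogen.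

The ring bonds C9-N1, C9-N7, N4-C10 and N2-C10 each drop to a single bond. N1-N4 and N7-N2 each rise to a double bond, and C11-C5 drops to a double bond.

What is new in the product, `C[C:5]1=[CH:11][C@:9]2(c3ccccn3)[N:1]=[N:4][C@H:10]1[N:2]=[N:7]2`, is a bicyclic frame. C9 and C10 are its bridgeheads, joined by three bridges of two atoms each: two nitrogen-nitrogen double bonds and a carbon-carbon double bond that carries the methyl group. C9 now bears four single bonds, to the pyridyl group, two nitrogens and C11; C10 bears four single bonds, to its hydrogen, two nitrogens and C5.

The two barriers are taken from the separated molecules; one level serves throughout, B3LYP-D3(BJ)/def2-SVP, for geometries and harmonic frequencies too; free energies are for ideal gases at 1 atm each, 298.15 K; in this class two molecules meet at the saddle point. To reach a free energy of activation the electronic barrier is corrected for zero-point energy, for thermal enthalpy and, through minus the temperature times its change, for entropy. This step shows 12.1 kcal/mol as electronic barrier and 25.5 kcal/mol in free energy, hence a correction of +13.4 kcal/mol. By itself the entropy term is +13.1 kcal/mol: two molecules that moved freely are one unit at the saddle point, and that motion is now vibration. 182 steps counted for the class: a median correction of +14.5 kcal/mol, four in five between +12.5 kcal/mol and +16.4 kcal/mol; this step's correction lies inside that range. An estimate for a further step of the class: its electronic barrier and 14.5 kcal/mol on top, give or take 2.0 kcal/mol; at least four counted steps in five bear that out. Tried on this step: 12.1 kcal/mol and 14.5 kcal/mol add up to 26.6 kcal/mol; the calculation gives 25.5 kcal/mol: 1.1 kcal/mol off, inside the margin.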